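In `CCOC(=O)[C:6](=[O:10])[CH:1]=[C:9]=[O:2].C[C:7](C(F)(F)F)=[O:4]>>CCOC(=O)[C:6]1=[CH:1][C:9](=[O:2])[O:4][C@:7](C)(C(F)(F)F)[O:10]1`, C6 carries the ester group and a double bond to O10, and C6 is also bonded to C1, the carbon with one hydrogen. C1 is double-bonded to C9, and C9 is double-bonded to O2. In the second molecule, C7 carries a methyl group and a trifluoromethyl group and is double-bonded to O4. As drawn, from left to right, this step is a [4+2] cycloaddition of an alpha-oxoketene with a carbonyl compound to a 1,3-dioxin-4-one. Two bonds form, O10-C7 and C9-O4. C7-O4 drops to a single bond, O10-C6 drops to a single bond, C1-C9 drops to a single bond, and C6-C1 rises to a double bond. The product holds a six-membered ring.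

How high is the barrier of this step? To which kind of energy does a given number belong, and from which starting point is it counted? Barriers are counted from the separated molecules; unless something else is named they are given in electronic energy, in the gas phase, at ωB97M-V/def2-TZVP//B3LYP-D3(BJ)/def2-SVP. The calculation finds a barrier of 5.7 kcal/mol in electronic energy above the separated molecules at ωB97M-V/def2-TZVP//B3LYP-D3(BJ)/def2-SVP in the gas phase.

How does the number for this saddle point move with the kind of energy? Next comes a barrier of 7.2 kcal/mol in electronic energy with zero-point energy above the separated molecules at ωB97M-V/def2-TZVP//B3LYP-D3(BJ)/def2-SVP in the gas phase, and after it stands a barrier of 6.7 kcal/mol in enthalpy above the separated molecules at ωB97M-V/def2-TZVP//B3LYP-D3(BJ)/def2-SVP in the gas phase. The quantity that enters the rate constant is the difference between the transition state and the reactants in their standard state. For this step the computed value is a barrier of 20.7 kcal/mol in free energy (harmonic, 1 atm) above the separated molecules at ωB97M-V/def2-TZVP//B3LYP-D3(BJ)/def2-SVP in the gas phase. A different treatment of the low modes leads to a barrier of 21.6 kcal/mol in free energy (low modes after Grimme, 1 atm) above the separated molecules at ωB97M-V/def2-TZVP//B3LYP-D3(BJ)/def2-SVP in the gas phase. The standard state is a choice as well, and it leads to a barrier of 18.8 kcal/mol in free energy (harmonic, 1 M) above the separated molecules at ωB97M-V/def2-TZVP//B3LYP-D3(BJ)/def2-SVP in the gas phase and to a barrier of 19.7 kcal/mol in free energy (low modes after Grimme, 1 M) above the separated molecules at ωB97M-V/def2-TZVP//B3LYP-D3(BJ)/def2-SVP in the gas phase.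

From where else can the count start? The two partners also form a complex at the reactant end of the path, and this complex is a second zero. Measured from it, the step has a barrier of 11.9 kcal/mol in electronic energy above the complex of the two partners at ωB97M-V/def2-TZVP//B3LYP-D3(BJ)/def2-SVP in the gas phase. The same saddle point also carries a barrier of 14.8 kcal/mol in free energy (harmonic, 1 atm) above the complex of the two partners at ωB97M-V/def2-TZVP//B3LYP-D3(BJ)/def2-SVP in the gas phase. Counted from the complex of the two partners the barrier in electronic energy at B3LYP-D3(BJ)/def2-SVP in the gas phase is 8.9 kcal/mol higher than counted from the separated molecules. The depth of the complex is no sharp number here: in a double-zeta basis close partners borrow each other's basis functions, and that lowers both the complex and the transition state by a few kcal/mol against the separated molecules.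

Where does the step lead? The step has a reaction energy of -19.2 kcal/mol in electronic energy between the minima at the two ends of the path at B3LYP-D3(BJ)/def2-SVP in the gas phase. The path shows a reaction energy of -21.0 kcal/mol in electronic energy between the minima at the two ends of the path at ωB97M-V/def2-TZVP//B3LYP-D3(BJ)/def2-SVP in the gas phase.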